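The forecaster could see two drawn molecules, the list of bonds that change, and the setting in which a barrier was asked for. It could not see any energy, any optimised length or any bond order.

What do the drawings show? To fix the names, partner A is `COC(=O)[C:1](C#N)=[N+:4]=[N-:7]`, which bears C1, N4 and N7, and partner B is `[CH:9]#[C:3]Cl`, which bears C3 and C9. In partner A the carbon C1 bears a methyl ester group and a cyano group, and it is joined to N4, which is joined to the terminal N7. In partner B the chlorine stands on C3 and the single hydrogen on C9. The product `COC(=O)[C@:1]1(C#N)[N:4]=[N:7][CH:9]=[C:3]1Cl` is a ring of five atoms as drawn. C1-C3 forms and N7-C9 forms, so C1 ends up with four carbon or nitrogen neighbours and no hydrogen.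

How did the forecaster reason toward the lengths? The forecaster reasoned that partner A, with ester and cyano group on C1, would react by taking up electron density from partner B. It thought that the chlorine would push density from C3 toward C9. To the forecaster, N7 was the site of partner A that should take up density best, so the contact of N7 with C9 was expected to be the tighter of the two and that of C1 with C3 the longer one.

How did it reason toward the barrier and the place of the saddle point? The forecaster judged that the match of the orbitals would be middling, and that bending the diazo unit and pyramidalising C1 would cost energy. It expected energy to be released when the triple bond became a ring double bond. The forecaster concluded that the transition state should come neither near the start nor near the end of the path, and that both new bonds would still be long there.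

Where do the two contacts stand at the saddle point? The reacting atoms form a ring of five atoms there, with the ester carbonyl group s-trans to the C1-N4 double bond. The optimised structure has C1-C3 at 2.31 Å at the transition state. The forecast of 2.38 Å for C1-C3 is 0.07 Å longer than the calculated value and counts as a hit. The other contact appears as N7-C9 at 2.14 Å. On the nitrogen-carbon contact, the forecast of 2.25 Å for N7-C9 is 0.11 Å longer than the calculated value and counts as a hit. For scale, the finished ring shows C1-C3 at 1.51 Å at the product end of the path and N7-C9 at 1.42 Å.

What moves at the saddle point? The vibrational analysis yields a single imaginary frequency of 485i cm-1. Within that mode, C1-C3 makes up 56% of the stretching of the two forming bonds in the imaginary mode, and N7-C9 makes up 44% of the stretching of the two forming bonds in the imaginary mode.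

How far have the bonds come? A word on definitions is due here: charges are IAO charges and bond orders are Wiberg bond orders in the IAO basis, at B3LYP-D3(BJ)/def2-SVP. By that count C1-C3 has made 27% of its change in bond order at the transition state, and N7-C9 has made 30% of its change in bond order. On average the two forming bonds stand at 28% of their change in bond order. The bonds within the partners stand at a C3-C9 bond order of 2.46 and an N4-N7 bond order of 2.31. As for the course of the path, along the path the bonds change in one stage. Regarding the place of the saddle point on the path: the blind forecast that the transition state would be central does not hold: the transition state is early.

Which orbitals face each other? In the frontier orbitals, the gap from the HOMO of partner B to the LUMO of partner A at B3LYP-D3(BJ)/def2-SVP, 4.6 eV, is smaller than the gap from the HOMO of partner A to the LUMO of partner B at B3LYP-D3(BJ)/def2-SVP, 8.4 eV.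

What does it cost to bring the two partners into shape? Energies need a convention, and what follows is electronic energy at ωB97M-V/def2-TZVP on geometries from B3LYP-D3(BJ)/def2-SVP in the gas phase wherever nothing else is named, with each barrier counted from the complex of the two partners. Splitting the climb into its parts, the 21.8 kcal/mol of electronic energy to distort partner A, the 12.1 kcal/mol of electronic energy to distort partner B and the electronic interaction energy of -16.4 kcal/mol between them add up to the barrier of 17.5 kcal/mol in electronic energy above the separated molecules at B3LYP-D3(BJ)/def2-SVP in the gas phase.

What does a surrounding medium do to that climb? With one continuum model, going from the gas phase to the SMD (solvation model based on density) continuum model of acetonitrile at B3LYP-D3(BJ)/def2-SVP, in electronic energy, moves the barrier, counted from the separated molecules, by 0.8 kcal/mol, which counts as about the same. With another, going from the gas phase to a conductor-like polarizable continuum model of acetonitrile at B3LYP-D3(BJ)/def2-SVP, in electronic energy, raises the barrier, counted from the separated molecules, by 2.0 kcal/mol.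

Where does the path end in energy? Between its two ends the calculation finds a -41.4 kcal/mol reaction energy in electronic energy between the minima at the two ends of the path at ωB97M-V/def2-TZVP//B3LYP-D3(BJ)/def2-SVP in the gas phase.

How high is the barrier from the complex? The single points give a barrier in electronic energy above the complex of the two partners at ωB97X-D/def2-TZVP//B3LYP-D3(BJ)/def2-SVP in the gas phase that comes to 28.5 kcal/mol. Next to it stands a barrier in electronic energy above the complex of the two partners at ωB97M-V/def2-TZVP//B3LYP-D3(BJ)/def2-SVP in the gas phase that comes to 26.3 kcal/mol. The blind forecast of 20.0 kcal/mol for the barrier in electronic energy above the complex of the two partners at ωB97M-V/def2-TZVP//B3LYP-D3(BJ)/def2-SVP in the gas phase lies 6.3 kcal/mol under the calculated value.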